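I start with the drawing. The ethoxy member is `Clc1ccc([N:5]=[N+:1]=[N-:3])cc1.CCO[C:2]#[CH:4]>>CCO[c:2]1[n:5](-c2ccc(Cl)cc2)[n:1][n:3][cH:4]1`. The methyl member is `Clc1ccc([N:5]=[N+:1]=[N-:3])cc1.C[C:2]#[CH:4]>>C[c:2]1[n:5](-c2ccc(Cl)cc2)[n:1][n:3][cH:4]1`. Both share the azide `[N-:3]=[N+:1]=[N:5]c1ccc(Cl)cc1`, with N5 bearing the chlorophenyl ring and N3 at the open end of the chain. The alkyne `[CH:4]#[C:2]OCC` has the ethoxy group on C2 and a hydrogen on C4. The alkyne `[CH:4]#[C:2]C` has the methyl group on C2 and a hydrogen on C4. I count two new bonds: N5-C2 and N3-C4. The product `CCO[c:2]1[cH:4][n:3][n:1][n:5]1-c1ccc(Cl)cc1` carries a ring of five atoms. Now I fix where the change sits. It sits on C2, an atom that takes on a new bond. C2 ends up bonded to N5, the nitrogen with the chlorophenyl ring.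

The forecaster reasoned that the oxygen lone pair of the ethoxy group would push up the highest filled orbital of the alkyne. It reasoned that this orbital would feed the empty orbital of the azide. It thought the methyl group would donate only weakly. The forecaster concluded that the ethoxy member would have the clearly lower barrier. It guessed a definite gap in favour of that member.

Now the energies. The level is ωB97M-V/def2-TZVP//B3LYP-D3(BJ)/def2-SVP in the gas phase, the energies are given in electronic energy and a barrier is counted from the separated molecules, unless something else is named. The blind forecast that the ethoxy member would have the lower barrier holds: the barrier in electronic energy above the separated molecules at ωB97M-V/def2-TZVP//B3LYP-D3(BJ)/def2-SVP in the gas phase for the methyl member, 20.2 kcal/mol, is higher than that for the ethoxy member, 18.4 kcal/mol. On the size of the gap, the blind forecast of 4.0 kcal/mol for the gap by which the ethoxy member would lie below the other, both barriers taken in electronic energy above the separated molecules at ωB97M-V/def2-TZVP//B3LYP-D3(BJ)/def2-SVP in the gas phase, came out 2.2 kcal/mol too large. For the swap of the group on C2, the barrier in electronic energy above the separated molecules at ωB97M-V/def2-TZVP//B3LYP-D3(BJ)/def2-SVP in the gas phase of the ethoxy member lies 1.8 kcal/mol below that of the methyl member. The same two members have a second pair of barriers. The barrier in electronic energy above the separated molecules at B3LYP-D3(BJ)/def2-SVP in the gas phase for the ethoxy member, 12.4 kcal/mol, is lower than that for the methyl member, 14.3 kcal/mol.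

I turn to the transition states. The group stands on C2. The next bond to ask about is N5-C2. In the calculation, N5-C2 at the transition state of the methyl member, 2.29 Å, is longer than that bond at the transition state of the ethoxy member, 2.20 Å. The other forming bond is N3-C4. Here the optimised structures give this: N3-C4 at the transition state of the methyl member, 2.08 Å, is shorter than that bond at the transition state of the ethoxy member, 2.19 Å. Then I look inside each member. N5-C2 at the transition state of the methyl member, 2.29 Å, is longer than N3-C4, 2.08 Å. N5-C2 at the transition state of the ethoxy member, 2.20 Å, and N3-C4, 2.19 Å, are about the same.

How far have the bonds come? Bond orders are Wiberg bond orders in the IAO basis, at B3LYP-D3(BJ)/def2-SVP. The mean share of their change in bond order that the two forming bonds have made at the transition state of the methyl member, 22%, and that at the transition state of the ethoxy member, 21%, are about the same. The transition state is early in both members. For the ethoxy member I can commit to one statement: at the transition state of the ethoxy member, N3-C4 and N5-C2 are about equally far along. How evenly do the two bonds change? The synchronicity at the transition state of the ethoxy member, 0.96, is larger than that at the transition state of the methyl member, 0.85.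

Where does the step end? The reaction energy in electronic energy between the separate, relaxed molecules of the two sides at ωB97M-V/def2-TZVP//B3LYP-D3(BJ)/def2-SVP in the gas phase for the methyl member, -70.3 kcal/mol, is higher than that for the ethoxy member, -77.8 kcal/mol.

Does the N5-C2 distance go along with the barrier here?

In this pair the lower barrier in electronic energy above the separated molecules at ωB97M-V/def2-TZVP//B3LYP-D3(BJ)/def2-SVP in the gas phase goes with the shorter N5-C2 distance at the transition state.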